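`[CH2:2]=[S+:9][O-:7].O=C(C(F)(F)F)[C:1]1=[CH:6]CCC1`

A trifluoroacetyl group is bonded to C1 of the alkene, and C6, the other carbon of its double bond, bears one hydrogen: `[CH2:2]=[S+:9][O-:7].O=C(C(F)(F)F)[C:1]1=[CH:6]CCC1>>O=C(C(F)(F)F)[C@@:1]12CCC[C@@H:6]1[CH2:2][S:9][O:7]2`.

The step drawn here, read from left to right, is a 1,3-dipolar cycloaddition of a sulfine (a thiocarbonyl oxide) to an alkene.

The ring that holds the reacting double bond sits under the dipole's middle atom, and the group on that ring's reacting carbon points away from that atom.

What are the two molecules on the left? The sulfine is a chain of three atoms: the methylene carbon C2, double-bonded to S9, which bears the formal positive charge, and O7, single-bonded to S9 and bearing the formal negative charge. The alkene is a cyclopentene, a carbocycle of five atoms with its double bond between C1 and C6.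

What is the molecule on the right? It is a neutral bicycle with no formal charges. Its two rings of five atoms share the C1-C6 bond: the carbocycle, and a new ring of C1, C6, C2, S9 and O7.

Which bonds change? C2-C6 and O7-C1 are the new bonds. C2-S9 drops to a single bond, and C6-C1 drops to a single bond.

What does each carbon carry in the product? C1 bears O7, the trifluoroacetyl group, C6 and a ring methylene. C6 bears C2, C1, a ring methylene and one hydrogen. C2 is a methylene between C6 and S9. C1 and C6 are both drawn as stereocentres.

The geometries come from B3LYP-D3(BJ)/def2-SVP and stay the same at both levels; by reaction energy is meant the difference between the separate, relaxed molecules of the two sides; the energies are electronic, in the gas phase.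

This step's reaction energy reads -34.2 kcal/mol at B3LYP/def2-SVP and -42.9 kcal/mol at B3LYP-D3(BJ)/def2-SVP; the shift is -8.7 kcal/mol.

Among the 512 steps counted for this class, the median shift is -9.6 kcal/mol and eight of ten fall between -11.6 kcal/mol and -7.4 kcal/mol; not among those counted, this step lies inside that span.

For a further step of this class, take 9.6 kcal/mol off the value at B3LYP/def2-SVP, and the result estimates its reaction energy at B3LYP-D3(BJ)/def2-SVP; the margin is 2.2 kcal/mol, that span's farthest reach from its median; that margin is on the change of level alone.

On this step: -34.2 kcal/mol less 9.6 kcal/mol gives -43.8 kcal/mol, where B3LYP-D3(BJ)/def2-SVP gives -42.9 kcal/mol; 0.9 kcal/mol apart, inside the margin. Oxidised sulfur needs a larger basis than def2-SVP. For steps of this kind the more reliable ωB97M-V/def2-TZVP puts the reaction energy about 8 kcal/mol higher than B3LYP-D3(BJ)/def2-SVP does, which would make it about -35 kcal/mol for this step.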